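`C[C:8]1(C)[CH:7]=[CH:5][CH:2]=[C:6](c2ccccc2)[S:9]1`

A: Look at the reacting atoms as drawn. C8 carries two methyl groups and is bonded to S9. C6, the other ring neighbour of S9, carries a phenyl group. C7, C5 and C2 each carry one hydrogen.

B: Then show me the whole step.

A: Here it is: `C[C:8]1(C)[CH:7]=[CH:5][CH:2]=[C:6](c2ccccc2)[S:9]1>>C[C:8](C)=[CH:7]/[CH:5]=[CH:2]\[C:6](c1ccccc1)=[S:9]`.

B: What does the ring look like on the left?

A: The left side is a six-membered ring with one sulfur atom in it. Its double bonds as drawn are C7-C5 and C2-C6, and C8 is the saturated ring carbon.

B: And the right side?

A: An open chain. C8 now ends the chain with its two methyl groups, and S9 is bonded to C6 alone. The phenyl group stays on C6.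

B: Which bonds change, then?

A: S9-C8 breaks. As drawn, S9-C6, C8-C7 and C5-C2 each rises to a double bond, and C7-C5 and C2-C6 each drops to a single bond.

A: The step drawn here, read from left to right, is a six-electron ring opening of a 2H-thiopyran, in which the bond from sulfur to the saturated ring carbon breaks, to an open-chain thiocarbonyl compound with a cis middle double bond.

B: Good. I want to go along the path now. On what footing do we count?

A: Barriers are counted from the minimum at the reactant end of the path; unless something else is named they are given in electronic energy, in the gas phase, at B3LYP-D3(BJ)/def2-SVP. By bond order is meant the Wiberg bond order in the IAO basis, by charge the IAO charge. The path has a single stage.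

B: Then what are the length and the bond order of S9-C8 in the middle of the stretch in which the bonds change?

A: 50% into the stretch of the path in which the bonds change, the electronic energy at B3LYP-D3(BJ)/def2-SVP in the gas phase stands at 22.3 kcal/mol above the minimum at the reactant end of the path; S9-C8 is 2.43 Å long (bond order 0.56).

B: At which point is S9-C8 half changed?

A: S9-C8 is half changed at 55% of the stretch of the path in which the bonds change.

B: Where does the transition state lie?

A: The transition state lies at 73% of that stretch.

B: How far has the bond change come there?

A: Judged by how far the bond change has come at the transition state, 75% (under 40% early, over 60% late), the transition state is late; the per cent of the stretch says where it lies on the way, which is another measure.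

B: What has become of S9-C8 just past that place?

A: 74% into the stretch of the path in which the bonds change, the electronic energy at B3LYP-D3(BJ)/def2-SVP in the gas phase stands at 24.7 kcal/mol above the minimum at the reactant end of the path; S9-C8 is 2.66 Å long (bond order 0.25). At 74% of that stretch the path is not yet at its end: the energy there lies 5.5 kcal/mol above the minimum at the product end of the path. The step carries a reaction energy of 19.2 kcal/mol in electronic energy between the minima at the two ends of the path at B3LYP-D3(BJ)/def2-SVP in the gas phase.

B: How high is the barrier?

A: The climb comes out as a 24.7 kcal/mol barrier in electronic energy above the minimum at the reactant end of the path at B3LYP-D3(BJ)/def2-SVP in the gas phase. Beside it stands a 32.5 kcal/mol barrier in electronic energy above the minimum at the reactant end of the path at ωB97M-V/def2-TZVP//B3LYP-D3(BJ)/def2-SVP in the gas phase.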